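`COc1ccc(-c2cc[c:5](-[c:9]3[n:3][o:4][c:6](=O)[o:8]3)cn2)cc1`

Which bonds have to be made and which broken among the labelled atoms C5, N3, C9, O4, C6 and O8 in `COc1ccc(-c2cc[c:5](-[c:9]3[n:3][o:4][c:6](=O)[o:8]3)cn2)cc1>>COc1ccc(-c2cc[c:5]([N:3]=[C:9]=[O:8])cn2)cc1.O=[C:6]=[O:4]`?

The step drawn here, read from left to right, is a loss of carbon dioxide from a dioxazolone to an isocyanate (the Lossen type).

What is the reactant? It is a pyridine with two substituents para to each other. A phenyl ring with a methoxy group para to its point of attachment stands on the ring carbon next to the ring nitrogen, and the dioxazolone stands on the carbon across the ring from it. The dioxazolone is a five-membered ring of two carbons, two oxygens and one nitrogen. C9 is bonded to C5 of the pyridine, doubly bonded to N3 and singly bonded to O8. N3 is bonded to O4, O4 to C6, and C6 to O8, and C6 also bears a carbonyl oxygen outside the ring.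

What stands on the product side? There are two separate molecules. One is the pyridine with an isocyanate group on C5, its atoms running N3, C9, O8 outward from the ring. The other is carbon dioxide, with C6 between O4 and the carbonyl oxygen.

Which bonds are new, and which are gone? One bond forms, C5-N3. Three bonds break: C5-C9, N3-O4 and C6-O8. C5 passes from C9 to N3. C9-O8 rises to a double bond, and O4-C6 rises to a double bond.

What sits at the reacting atoms? C5 is flanked by two ring carbons that each bear a hydrogen, and one of these two is next to the ring nitrogen. None of the six labelled atoms carries a hydrogen.

All energies are electronic energies in the gas phase; the geometries come from B3LYP-D3(BJ)/def2-SVP and stay the same at both levels; by reaction energy is meant the difference between the separate, relaxed molecules of the two sides.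

From M06-2X/def2-TZVP to ωB97M-V/def2-TZVP this step's reaction energy goes from -39.2 kcal/mol to -37.6 kcal/mol; that is a shift of +1.6 kcal/mol.

In this class, with 256 steps counted, the median shift is +1.6 kcal/mol and eight of ten fall between +1.4 kcal/mol and +1.9 kcal/mol; this step, one of those counted, lies inside that span.

For a further step of this class, the class's rule gives that step's reaction energy at ωB97M-V/def2-TZVP as the one at M06-2X/def2-TZVP plus 1.6 kcal/mol; 0.3 kcal/mol is the margin, as far as that span reaches from the median; that margin is on the change of level alone.

Worked on this step, -39.2 kcal/mol plus 1.6 kcal/mol makes -37.6 kcal/mol: the value at ωB97M-V/def2-TZVP, to the tenth.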